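`O=[C:2]=[C:5](F)F.COC(=O)[C:4]#[C:7]C(C)(C)C`

The bonds to be made and broken run between the labelled atoms C2, C4, C5 and C7 of `O=[C:2]=[C:5](F)F.COC(=O)[C:4]#[C:7]C(C)(C)C>>COC(=O)[C:4]1=[C:7](C(C)(C)C)[C:5](F)(F)[C:2]1=O`.

As drawn, from left to right, this step is a [2+2] cycloaddition of a ketene with an alkyne to a cyclobutenone.

What are the two molecules on the reactant side? One is the ketene `O=[C:2]=[C:5](F)F`, whose reacting double bond is C5-C2. The other is the alkyne `COC(=O)[C:4]#[C:7]C(C)(C)C`, whose reacting triple bond is C4-C7.

What stands on the product side? One molecule stands there, the cyclobutenone `COC(=O)C1=C(C(C)(C)C)C(F)(F)C1=O`. It holds every atom of the two partners, and four of its carbons make up a ring.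

Which bonds are new? Two bonds form, and both join a ketene carbon to an alkyne carbon. C5-C7 forms between the far carbon of the ketene and the alkyne carbon that carries the tert-butyl group. C2-C4 forms between the central carbon of the ketene and the alkyne carbon that carries the ester group.

Which bonds are gone? No bond between the reacting atoms is lost outright. C5-C2 drops to a single bond and stays in the ring. C4-C7 drops to a double bond and stays in the ring as well.

What sits at the reacting atoms? C5 bears two fluorine atoms, and C2 bears the oxygen, which is the ketone oxygen of the ring on the product side. C4 bears the methyl ester group, and C7 bears the tert-butyl group.

Energies, geometries and harmonic frequencies alike come from B3LYP-D3(BJ)/def2-SVP, gas phase; the class is one in which two molecules become one; both reaction energies are taken between the separate, relaxed molecules of the two sides, the reactant side's energy being taken off the product side's; each species counts as an ideal gas at 1 atm, 298.15 K; what is called the entropy term is minus the temperature times the change of entropy: plus where entropy is lost, minus where it is gained. The electronic reaction energy of this step, -76.9 kcal/mol, becomes -57.9 kcal/mol in free energy: the correction amounts to +19.0 kcal/mol. By itself the entropy term is +16.3 kcal/mol: of two molecules' translation and rotation only one molecule's is left in the product; the rest of the correction, +2.7 kcal/mol, is zero-point energy and thermal enthalpy. Class aside, over 30,148 computed steps in which two molecules become one, none larger than 28 non-hydrogen atoms, the middle one of the corrections is +18.1 kcal/mol; four in five stay between +16.0 kcal/mol and +19.8 kcal/mol; for a step whose class is not counted, that gives the rule by the count of molecules: electronic reaction energy plus 18.1 kcal/mol, margin 2.1 kcal/mol. The margin is too narrow for some kinds of joining, though, whose correction is only about 15 kcal/mol. Among 108 counted steps of this class the median correction is +16.4 kcal/mol; +15.1 kcal/mol to +18.1 kcal/mol holds four in five; this step's own correction lies over that range. The reaction energy in free energy of a further step of this class is estimated as its electronic reaction energy plus 16.4 kcal/mol, the margin being 1.7 kcal/mol (how far that range reaches from its median: at least four in five of the counted steps stay within that margin); such a margin covers the correction alone and says nothing of how accurate either reaction energy is. This step by the count of molecules: -58.8 kcal/mol, against -57.9 kcal/mol from the calculation, a gap of 0.9 kcal/mol, inside the count's margin of 2.1 kcal/mol. By the class's rule the estimate is -76.9 kcal/mol plus 16.4 kcal/mol, or -60.5 kcal/mol: a gap of 2.6 kcal/mol to the computed -57.9 kcal/mol, outside that rule's margin of 1.7 kcal/mol; here the rule by the count of molecules comes nearer.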